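Start with the drawing, `N#CC[N:6]=[N+:1]=[N-:2].c1coc([C:7]#[CH:3])c1>>N#CC[n:6]1[n:1][n:2][cH:3][c:7]1-c1ccco1`, and with what sits on the atoms that have to react. On the left, N6 is the azide nitrogen that carries a methylene group, and that methylene holds a cyano group. N1 stands in the middle of the azide and N2 at its free end. In the alkyne, C7 carries the furan ring and C3 carries a hydrogen. On the right, two bonds have formed, N6-C7 and N2-C3. They close a five-membered ring of three nitrogens and two carbons, with the methylene group on N6 and the furan ring on the neighbouring C7. As drawn, from left to right, this step is a 1,3-dipolar cycloaddition of an azide to an alkyne. At the saddle point, the reacting atoms N6, N1, N2, C3 and C7 form a ring of five.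

As a synthetic chemist, I want to know how much a barrier depends on the level behind it. The saddle point and the minima on both sides were optimised at B3LYP-D3(BJ)/def2-SVP in the gas phase. The other two levels, M06-2X/6-311+G(d,p) and ωB97M-V/def2-TZVP, are single points on those geometries. What does each of them do to the barrier? How high is the barrier at each level? Unless something else is named, barriers are counted from the separated molecules and given in electronic energy, in the gas phase, at B3LYP-D3(BJ)/def2-SVP. Take the two single-point levels in turn. For the first, with B3LYP-D3(BJ)/def2-SVP as the reference, M06-2X/6-311+G(d,p)//B3LYP-D3(BJ)/def2-SVP gives a barrier, counted from the separated molecules, that is 6.3 kcal/mol higher, in electronic energy in the gas phase. For the second, with B3LYP-D3(BJ)/def2-SVP as the reference, ωB97M-V/def2-TZVP//B3LYP-D3(BJ)/def2-SVP gives a barrier, counted from the separated molecules, that is 6.5 kcal/mol higher, in electronic energy in the gas phase. Now the barriers themselves, level by level. On the geometries optimised at B3LYP-D3(BJ)/def2-SVP, the saddle point's and those of the minima on both sides, the barrier in electronic energy above the separated molecules in the gas phase comes to 10.6 kcal/mol at B3LYP-D3(BJ)/def2-SVP, 16.9 kcal/mol at M06-2X/6-311+G(d,p) and 17.1 kcal/mol at ωB97M-V/def2-TZVP.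

That leaves the whole step, from the two starting molecules to the ring on the right. For the step as a whole, the calculation gives a -76.0 kcal/mol reaction energy at B3LYP-D3(BJ)/def2-SVP in the gas phase, in electronic energy, between the separate, relaxed molecules of the two sides. Next to that stands a -74.6 kcal/mol reaction energy at M06-2X/6-311+G(d,p)//B3LYP-D3(BJ)/def2-SVP in the gas phase, in electronic energy, between the separate, relaxed molecules of the two sides. Beside these stands a -74.7 kcal/mol reaction energy at ωB97M-V/def2-TZVP//B3LYP-D3(BJ)/def2-SVP in the gas phase, in electronic energy, between the separate, relaxed molecules of the two sides.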